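Start with the groups around the reacting atoms, in the step as drawn: `c1coc(/[CH:5]=[CH:1]/[CH2:4][B:8]2OCCO2)c1>>c1coc([C@H:5]([CH:1]=[CH2:4])[B:8]2OCCO2)c1`. As drawn, from left to right, this step is a 1,3-borotropic shift of an allylboron compound. What is the molecule on the left? A furan ring carries, at the carbon next to its oxygen, a three-carbon chain: C5 stands on the ring, C5 and C1 share a double bond, and C4 is a methylene carbon. That double bond is drawn trans, with the furan ring and C4 on opposite sides. On C4 sits B8, the boron of a five-membered ring of boron, two oxygens and two carbons, with both oxygens bonded to B8. And the molecule on the right? It is an isomer of the one on the left. C5 bears the furan ring, B8, one hydrogen and C1, and it is drawn as a stereocentre. C1 and C4 make up a vinyl group, with C4 as its methylene end. Which bonds change? B8-C5 is new on the product side and B8-C4 is gone: B8 passes from C4 to C5. C4-C1 rises to a double bond, and C1-C5 drops to a single bond. The comparison is of electronic energies in the gas phase; by reaction energy is meant the difference between the reactant and the product, each at its lowest located minimum; the geometries come from B3LYP-D3(BJ)/def2-SVP and stay the same at both levels. At B3LYP/def2-SVP this step's reaction energy is 9.4 kcal/mol; at B3LYP-D3(BJ)/def2-SVP it is 7.7 kcal/mol: a shift of -1.7 kcal/mol. Over 211 counted steps of this class, the median shift is -1.9 kcal/mol and eight of ten fall between -2.9 kcal/mol and -0.8 kcal/mol; among those counted, this step lies inside that span. For a further step of this class, its reaction energy at B3LYP/def2-SVP less 1.9 kcal/mol stands for the one at B3LYP-D3(BJ)/def2-SVP, with a margin of 1.1 kcal/mol, as far as that span reaches from the median; that margin is on the change of level alone. For this step the rule yields 9.4 kcal/mol less 1.9 kcal/mol, that is 7.5 kcal/mol, where B3LYP-D3(BJ)/def2-SVP gives 7.7 kcal/mol, a gap of 0.2 kcal/mol, inside the margin.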